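Let us put the step on the board: `C/[CH:4]=[CH:2]/[CH2:3][O:9]/[CH:6]=[CH:7]/c1ccccc1F>>C[C@H:4]([CH:2]=[CH2:3])[C@H:7](c1ccccc1F)[CH:6]=[O:9]`. The forecaster thought of the six atoms C4, C2, C3, O9, C6 and C7 as one cyclic array. The step drawn here, read from left to right, is a Claisen-type [3,3]-sigmatropic rearrangement of an allyl vinyl or allyl aryl ether, sulfide or amine.

We read the drawing slowly. C4 carries the methyl group and is double-bonded to C2. C2 is joined to the methylene carbon C3, and C3 is joined to O9. O9 is joined to C6, C6 is double-bonded to C7, and C7 carries the fluorinated aryl group. On the way to the product, C7-C4 forms and O9-C3 breaks. C6-O9 rises to a double bond and C3-C2 rises to a double bond. C7-C6 drops to a single bond and C2-C4 drops to a single bond. The product has an aldehyde at C6 and a terminal vinyl group on C4.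

What would somebody holding only these structures say about the height of the climb? The forecaster reasoned that the aryl group on C7 would give up a little of its conjugation in the transition state. It reasoned that the same group would also spread out the partial radical or charge character developing on C7. The methyl group on C4 should do likewise in a weaker way. The forecaster concluded that these substituents would roughly cancel, and that the barrier should resemble that of a plain allyl vinyl ether.

And the geometry of the saddle point? The forecaster expected the two bond changes to be strongly coupled but not perfectly synchronous. It reasoned that the oxygen lone pair would aid the breaking of the carbon-oxygen bond by beginning to form the carbonyl. The forecaster expected O9-C3 to be quite stretched at the transition state, and expected C7-C4 to be still long. It guessed a distance for each of these two bonds. The forecaster judged bond breaking to be about as advanced as bond making, and it concluded that the transition state would be central.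

Now we turn to the calculation, and we begin with energies. Here the level is ωB97M-V/def2-TZVP//B3LYP-D3(BJ)/def2-SVP in the gas phase, energies are told in electronic energy and a barrier is measured from the reactant at its lowest located minimum, save where something else is named. The whole step comes to a -13.8 kcal/mol reaction energy in electronic energy between the reactant and the product, each at its lowest located minimum at ωB97M-V/def2-TZVP//B3LYP-D3(BJ)/def2-SVP in the gas phase.

We take the surrounding medium as a side question. Going from the gas phase to a conductor-like polarizable continuum model of acetonitrile at B3LYP-D3(BJ)/def2-SVP, in electronic energy, lowers the barrier, counted from the reactant at its lowest located minimum, by 1.6 kcal/mol. Going from the gas phase to the SMD (solvation model based on density) continuum model of acetonitrile at B3LYP-D3(BJ)/def2-SVP, in electronic energy, moves the barrier, counted from the reactant at its lowest located minimum, by 0.7 kcal/mol: the two values count as about the same.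

How high is the climb? With the saddle point and the minima on both sides kept as optimised at B3LYP-D3(BJ)/def2-SVP, the barrier in electronic energy above the reactant at its lowest located minimum in the gas phase comes to 24.7 kcal/mol at B3LYP-D3(BJ)/def2-SVP, 22.8 kcal/mol at B3LYP-D3(BJ)/6-31G(d), 22.8 kcal/mol at B3LYP-D3(BJ)/def2-TZVP, 28.9 kcal/mol at ωB97X-D/6-311+G(d,p) and 30.5 kcal/mol at ωB97M-V/def2-TZVP. The blind forecast of 28.0 kcal/mol for the barrier in electronic energy above the reactant at its lowest located minimum at ωB97M-V/def2-TZVP//B3LYP-D3(BJ)/def2-SVP in the gas phase turned out 2.5 kcal/mol too low.

Now we go to the saddle point itself. In the calculation the six reacting atoms form a ring that lies roughly as in the chair form of cyclohexane. We take the new carbon-carbon bond, where the optimised structures have C7-C4 at 1.55 Å at the product end of the path and C7-C4 at 2.44 Å at the transition state. The forecast of 2.25 Å for C7-C4 turned out 0.19 Å too short. Across the ring, the carbon-oxygen bond comes with O9-C3 at 1.43 Å at the reactant end of the path and O9-C3 at 2.03 Å at the transition state. The forecast of 1.95 Å for O9-C3 turned out 0.08 Å too short, which counts as a hit.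

Next we look at the electrons. The bond orders are of Wiberg's kind, in the IAO basis and the charges are IAO charges, at B3LYP-D3(BJ)/def2-SVP. At the oxygen we set -0.32 e on O9 at the reactant end of the path beside -0.42 e on O9 at the transition state. Its former partner carries -0.04 e on C3 at the reactant end of the path and -0.14 e on C3 at the transition state. One end of the new bond carries -0.21 e on C7 at the reactant end of the path and -0.19 e on C7 at the transition state. The other end carries -0.11 e on C4 at the reactant end of the path and -0.05 e on C4 at the transition state.

How far has each bond come? The saddle point shows C7-C4 with a bond order of 0.26 and O9-C3 with a bond order of 0.35. Around the ring we find C6-O9 with a bond order of 1.46 and C3-C2 with a bond order of 1.44. Then come C7-C6 with a bond order of 1.41 and C2-C4 with a bond order of 1.49. Measured against both ends of the path, C7-C4 stands at 27% of its change in bond order, and O9-C3 stands at 63% of its change in bond order. The two forming and breaking bonds have made 45% of their change in bond order on average, with a synchronicity of 0.60 at the transition state. At the transition state, C7-C4 is less advanced than O9-C3. Bond breaking thus runs further ahead of bond making than the forecaster had guessed. The path has a single stage. The blind forecast that the transition state would be central holds: the saddle point is central.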